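`C[C:3]1(C)[C:1](=O)[O:7][C@@H:5]1C1CC1`

C3-C5 and O7-C1 are the bonds to look at in `C[C:3]1(C)[C:1](=O)[O:7][C@@H:5]1C1CC1>>C[C:3](C)=[C:1]=O.C1CC1[CH:5]=[O:7]`. As drawn, from left to right, this step is a [2+2] cycloreversion of a beta-lactone to a ketene and a carbonyl compound.

What stands on the left? `C[C:3]1(C)[C:1](=O)[O:7][C@@H:5]1C1CC1` is one molecule, built on a four-membered ring of three carbons and one oxygen. C1 carries the carbonyl oxygen and is bonded to O7 and C3, and C5 is bonded to O7 and C3.

What stands on the right? There are two separate molecules: the ketene `CC(C)=C=O` and the aldehyde `O=CC1CC1`.

Which bonds are gone, and which are new? C3-C5 breaks and O7-C1 breaks, and the ring opens. No bond joins two atoms that were unconnected on the left. C3-C1 rises to a double bond in the ketene. C5-O7 rises to a double bond in the aldehyde.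

What sits at the reacting atoms? C3 carries two methyl groups and becomes the ketene's terminal carbon. C5 carries one hydrogen and a cyclopropyl group; it is a stereocentre as drawn on the left and the aldehyde's carbonyl carbon on the right. O7 becomes the aldehyde's oxygen. C1 ends bonded to C3 and its carbonyl oxygen alone.

Reaction energies are differences between the separate, relaxed molecules of the two sides; the geometries come from B3LYP-D3(BJ)/def2-SVP and stay the same at both levels; all energies are electronic energies in the gas phase. For this step the calculation gives a reaction energy of 31.7 kcal/mol at M06-2X/def2-TZVP and of 33.9 kcal/mol at ωB97M-V/def2-TZVP; the shift is +2.2 kcal/mol. Among the 167 steps counted for this class, the median shift is +1.6 kcal/mol, with eight of ten between +1.0 kcal/mol and +2.1 kcal/mol; among those counted, this step lies over that span. With a further step of this class in hand, add 1.6 kcal/mol to the value at M06-2X/def2-TZVP, and the result estimates its reaction energy at ωB97M-V/def2-TZVP, usually to within 0.6 kcal/mol, as far as that span reaches from the median; the margin tells how well the one level can stand in for the other in this class, not how accurate either is. On this step: 31.7 kcal/mol plus 1.6 kcal/mol gives 33.3 kcal/mol, against 33.9 kcal/mol at ωB97M-V/def2-TZVP; the difference, 0.6 kcal/mol, is inside the margin; a step beyond the span's end nearer the median can still lie inside the margin, which is the span's longer side.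

How often such an estimate holds was counted on some computed cases of the class; for further cases it may hold less often.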